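Read the two alkenes as drawn. `[CH2:1]=[CH:4]N` carries an amino group on C4, and `[CH2:1]=[CH:4]C` carries a methyl group on that same carbon. In both, C1 is a plain methylene end with nothing on it but hydrogens. The partner is `N=[C:3]=[O:8]` in both reactions: its central carbon, C3, is double-bonded to nitrogen on one side and to O8 on the other. The products as drawn are `[H]/N=[C:3]1/[CH2:1][CH:4](N)[O:8]1` for the amino member and `[H]/N=[C:3]1/[CH2:1][CH:4](C)[O:8]1` for the methyl member. Two bonds form, C1-C3 and C4-O8, and the ring that closes has four atoms: C1, C3, O8 and C4. C4-C1 drops to a single bond, C3-O8 drops to a single bond, and the double bond from C3 to nitrogen stays. Nothing else differs between the two reactions. So the group that varies sits directly on an atom that takes up a new bond.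

The forecaster reasoned that positive charge would collect on C4 at the transition state. Any group able to steady that charge should bring the barrier down. The amino lone pair was thought to do this strongly, and the forecaster judged that it would also push electron density onto C1. The methyl group would help in the same direction, though by a far smaller amount. The forecaster expected the amino member to have the lower barrier and named a gap for it.

Unless something else is named, an energy here is an electronic energy at ωB97M-V/def2-TZVP on geometries from B3LYP-D3(BJ)/def2-SVP in the gas phase, and a barrier is counted from the complex of the two partners. The blind forecast that the amino member would have the lower barrier holds: the barrier in electronic energy above the complex of the two partners at ωB97M-V/def2-TZVP//B3LYP-D3(BJ)/def2-SVP in the gas phase for the amino member, 31.5 kcal/mol, is lower than that for the methyl member, 54.9 kcal/mol. Turning to the size of the difference, the blind forecast of 9.0 kcal/mol for the gap by which the amino member would lie below the other, both barriers taken in electronic energy above the complex of the two partners at ωB97M-V/def2-TZVP//B3LYP-D3(BJ)/def2-SVP in the gas phase, came out 14.4 kcal/mol too small. In the calculation, the barrier in electronic energy above the complex of the two partners at ωB97M-V/def2-TZVP//B3LYP-D3(BJ)/def2-SVP in the gas phase of the amino member lies 23.4 kcal/mol below that of the methyl member.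

Now to the transition states, one bond at a time. Bond orders are Wiberg bond orders in the IAO basis and charges are IAO charges, at B3LYP-D3(BJ)/def2-SVP. The group that varies sits on C4. The bond to look at now is C4-O8, which closes on that carbon. In the optimised structures, C4-O8 at the transition state of the methyl member, 2.22 Å, is shorter than that bond at the transition state of the amino member, 2.38 Å. The other new bond is C1-C3, at the methylene end next to C4. C3-C1 at the transition state of the amino member, 1.64 Å, is shorter than C1-C3 at the transition state of the methyl member, 1.78 Å. How do the two new bonds compare inside each member? For the amino member, C3-C1 is further along than C4-O8 at the transition state of the amino member, and the transition state of the amino member is central. For the methyl member, C1-C3 is further along than C4-O8 at the transition state of the methyl member, and the transition state of the methyl member is early.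

As for where the step ends, the reaction energy in electronic energy between the minima at the two ends of the path at ωB97M-V/def2-TZVP//B3LYP-D3(BJ)/def2-SVP in the gas phase for the methyl member, 3.1 kcal/mol, and that for the amino member, 3.7 kcal/mol, are about the same.

That leaves the charges on the four reacting atoms. At the methylene end, the charge on C1 at the transition state of the methyl member, -0.35 e, and that at the transition state of the amino member, -0.33 e, are about the same. On the carbon of the partner, the charge on C3 at the transition state of the methyl member, 0.45 e, is more positive than that at the transition state of the amino member, 0.39 e. On the carbon that bears the group, the charge on C4 at the transition state of the amino member, 0.19 e, is more positive than that at the transition state of the methyl member, 0.14 e. On the oxygen, the charge on O8 at the transition state of the methyl member, -0.55 e, is more positive than that at the transition state of the amino member, -0.63 e. Does the charge on O8 go along with the barrier here?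

In this pair the lower barrier in electronic energy above the complex of the two partners at ωB97M-V/def2-TZVP//B3LYP-D3(BJ)/def2-SVP in the gas phase goes with the more negative charge on O8 at the transition state.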